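`C[C@H:3]1[CH:5]=[C:1](c2ccc(C(F)(F)F)cc2)[CH2:4][C:2](=O)[O:7]1`

A methyl group and one hydrogen sit on C3, which also carries the ring oxygen O7, and a phenyl ring with a trifluoromethyl group at its para position sits on C1. Between these two carbons stands C5, which carries one hydrogen. On the other side of C1 lies C4, a methylene carbon, and C4 is attached to C2, the carbonyl carbon, which is bonded to O7. The reactant is `C[C@H:3]1[CH:5]=[C:1](c2ccc(C(F)(F)F)cc2)[CH2:4][C:2](=O)[O:7]1`. Its ring has six members, five carbons and one oxygen, and it is a cyclic ester with one carbon-carbon double bond in the ring. C3 is a stereocentre, drawn with a defined configuration.

The ring opens at two places: C4-C2 breaks and C3-O7 breaks. Within the four-carbon chain that remains, C4-C1 rises to a double bond, C5-C3 rises to a double bond, and C1-C5 drops to a single bond. At the departing fragment, O7-C2 rises to a double bond. No hydrogen moves from one atom to another.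

The products are the diene `[CH2:4]=[C:1](/[CH:5]=[CH:3]/C)c1ccc(C(F)(F)F)cc1` and carbon dioxide, `O=[C:2]=[O:7]`. In the diene, C4 is the methylene end and C3 is the opposite end, where the methyl group remains, so the stereocentre is replaced by a double bond drawn in the (E) form. C1 is an inner carbon of the diene and still bears the aryl group, with the trifluoromethyl group at its para position. C5 is the other inner carbon, with its one hydrogen. The carbon dioxide holds C2, O7 and the former carbonyl oxygen.

As drawn, this reaction is a retro-hetero-Diels-Alder loss of carbon dioxide from a 3,6-dihydro-2-pyranone to a diene; a card of that class is counted over 53 such reactions that we have computed ourselves, each with a path that joins its two ends; all of them are computed here along the path that forms the new stereogenic double bond in the (E) form, and start from a 3,6-dihydro-2-pyranone with groups at position 6 and on the double bond. The level is ωB97M-V/def2-TZVP//B3LYP-D3(BJ)/def2-SVP in the gas phase, the energies are electronic, and a barrier counts from the minimum at the reactant end of the path. The card's median barrier is 40.6 kcal/mol, and eight of ten of its barriers lie between 36.3 kcal/mol and 50.2 kcal/mol. As an estimate for a member left out, the median of the others has a mean absolute error of 4.9 kcal/mol; for 21% of the members it lies within two kcal/mol. For this reaction the estimate, the median of the other members, is 40.7 kcal/mol. The calculation gives a barrier of 38.0 kcal/mol. Against the card's middle eight tenths this barrier lies inside the span. At 2.7 kcal/mol too high, the estimate's miss is smaller than the card's mean error of 4.9 kcal/mol. At the saddle point, for C4-C2 eight of ten of the card's reactions have 1.69 Å to 1.81 Å, the card estimates 1.74 Å, and the calculation gives 1.70 Å; for C3-O7 eight of ten of the card's reactions have 2.20 Å to 2.26 Å, the card estimates 2.23 Å, and the calculation gives 2.25 Å. Judged by how far the bond changes have come, the transition state is central.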